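On seeing `c1(cc(F)ccc1OC)-c1c2cc(C3=CC[C@H](CC3)[N:4](CCC[CH2:3][Br:6])CC(=O)O)[nH]c2ncc1>>c1(c2c([nH]c(C3CC[C@@H](CC=3)[N+:4]3([CH2:3]CCC3)CC(=O)O)c2)ncc1)-c1cc(ccc1OC)F.[Br-:6]`, the forecaster thought of charge separation.

As drawn, the step is a displacement of bromide by an amine of the same chain, which closes a ring.

How high should the barrier be? The forecaster reasoned that a neutral molecule would give a cation and a bromide ion. In the gas phase nothing would stabilize those two charges, and the forecaster argued that this should push the barrier up. Several features should ease the cost. The tether should hold the nitrogen lone pair close to C3. The forecaster judged a tertiary amine with alkyl substituents a good, polarizable nucleophile. It also judged bromide a good leaving group. The short chain should bend the attack at C3 somewhat, but a five-membered closure should tolerate that. The forecaster expected the hydroxyl group of the acid arm to reach toward the departing bromine. The positive nitrogen should attract the developing anion too. Both contacts should help the transition state. The forecaster concluded that the barrier should be high but eased by these features.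

And the two changing bonds? The forecaster pictured a late transition state, with much of the ionic character developed. The carbon-bromine bond should be strongly stretched there, and the new bond to nitrogen should be short.

What does the calculation say about the height? A neural network potential named OrbMol v2 provided both energies and geometries. Counting starts at the reactant-side minimum, with gas-phase electronic energy. The climb comes out as a 31.4 kcal/mol barrier. The blind forecast of 23.0 kcal/mol for the barrier turned out 8.4 kcal/mol too low. Next comes a reaction energy of 5.4 kcal/mol, between the two end minima, the products staying together as an ion pair. The path began from a single initial conformer.

Now the bonds at the saddle point. GFN2-xTB supplied the bond orders, of Wiberg's kind. Computed on that footing come a bond order of 0.38 for N4-C3 in the transition structure and a bond order of 0.49 for C3-Br6.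

What of the lengths? Take the carbon-bromine bond. The optimised structures have C3-Br6 of length 1.95 Å at the start of the path and C3-Br6 measuring 2.57 Å in the transition structure. The guess of 2.55 Å for C3-Br6 lay 0.02 Å too short.

Now the bond between nitrogen and carbon. Its computed values are N4-C3 measuring 1.54 Å in the path's last minimum and N4-C3 measuring 1.98 Å in the transition structure. The guess of 2.05 Å for N4-C3 lay 0.07 Å too long. The potential approximates ωB97M-V in def2-TZVPD. The uphill reaction energy belongs to the gas phase. A polar solvent stabilises the ammonium and bromide ions, and there such a ring closure runs downhill.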